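In `O=[C:9](O)[O:8][CH2:2][OH:4]>>[O:8]=[CH2:2].O=[C:9](O)[OH:4]`, the methylene carbon C2 carries two oxygens, the hydroxyl oxygen O4 and the ester oxygen O8, and O8 links it to C9, a carbonyl carbon that also holds a hydroxyl group. The steps classed with this one are steps that start from one molecule, taken from two public data sets and computed anew; they share one pattern of bonds with it: a carbon-oxygen bond forms, two carbon-oxygen bonds break and a carbon-oxygen single bond becomes a double bond. For the class it counts which bonds change and which of them share an atom, nothing else in the molecule; no member has more than 10 non-hydrogen atoms. The reactant `O=[C:9](O)[O:8][CH2:2][OH:4]` is a monoester of carbonic acid, with a hydroxymethyl group on its ester oxygen. Two hydrogens sit on C2 and one on O4, while the carbonyl oxygen and the hydroxyl group on C9 stand next to the reacting atoms. The step exchanges the bonding partners of two oxygens between the two carbons. The C2-O4 bond breaks, and O4 forms a new bond to carbon as C9-O4 forms. The C9-O8 bond breaks, and C2-O8 rises to a double bond. At the saddle point C9, O8, C2 and O4 form a ring of four atoms. Two molecules result. One is formaldehyde, `[CH2:2]=[O:8]`, in which C2 bears O8 as its carbonyl oxygen. The other is carbonic acid, `O=[C:9](O)[OH:4]`, in which C9 bears three oxygens, with O4 now a hydroxyl oxygen on that carbon. The two barriers are taken from the minimum at the reactant end of the path; one level serves throughout, B3LYP-D3(BJ)/def2-SVP in the gas phase, for geometries and harmonic frequencies too; in this class one molecule passes through the saddle point. Vibrations keep half a quantum each even at absolute zero: the zero-point energy; its change on the way to the saddle point goes into the barrier. This step's barrier is 62.5 kcal/mol in electronic energy and 59.5 kcal/mol with zero-point energy: a correction of -3.0 kcal/mol. 110 steps of the class are counted: their median correction is -2.7 kcal/mol, and four of five run from -3.4 kcal/mol to -1.6 kcal/mol; this step's correction lies inside that range. A margin of 1.1 kcal/mol around the electronic barrier less 2.7 kcal/mol took in at least four in five of these steps: keep it for a further step. Checked on this step itself: 59.8 kcal/mol from the rule, 59.5 kcal/mol from the calculation, a distance of 0.3 kcal/mol, inside the margin.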